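`[BH3-:1][NH3+:4].CC(C)(C)/[CH:9]=[N:5]/C`

What has to become of H4-N4 and B1-H1 in `[BH3-:1][NH3+:4].CC(C)(C)/[CH:9]=[N:5]/C>>[BH2:1][NH2:4].CC(C)(C)[CH2:9][NH:5]C`, and how high is the barrier to it?

The step drawn here, read from left to right, is a transfer of two hydrogens from an amine borane to an imine. Two bonds break, H4-N4 and B1-H1, and two bonds form, H4-N5 and H1-C9.

Start with the molecule that gives up the hydrogens, `[BH3-:1][NH3+:4]`. It has two heavy atoms, B1 and N4, joined by a single bond. B1 bears three hydrogens, H1 among them, and carries a formal negative charge. N4 also bears three hydrogens, H4 among them, and carries a formal positive charge. The two formal charges cancel, and the molecule as a whole is neutral.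

Now take the molecule that receives them, `C/[N:5]=[CH:9]/C(C)(C)C`. Its reacting atoms, C9 and N5, are joined by a double bond. C9 bears one hydrogen and a tert-butyl group. N5 bears a methyl group and no hydrogen. Neither atom carries a formal charge.

H4 passes between two nitrogens, from N4 to N5. H1 passes from boron to carbon, from B1 to C9. C9-N5 drops to a single bond.

New in `C[NH:5][CH2:9]C(C)(C)C` are H4-N5 and H1-C9: N5 now bears the former H4, and C9 now bears two hydrogens beside its tert-butyl group. In `[BH2:1][NH2:4]`, B1 and N4 each bear two hydrogens, and neither atom carries a formal charge.

Counted from the separated molecules: electronic energies, gas phase, geometries from B3LYP-D3(BJ)/def2-SVP throughout. The barrier of this step: 9.9 kcal/mol at M06-2X/def2-TZVP; 11.9 kcal/mol at ωB97M-V/def2-TZVP; the move, +2.0 kcal/mol. Eight of ten of the 44 steps of its class computed alike show a move between +0.8 kcal/mol and +2.1 kcal/mol, with a median of +1.5 kcal/mol: this step lies inside that span. What to allow for on a next step of this class computed alike: 0.7 kcal/mol around the barrier at M06-2X/def2-TZVP with the class's median added, as in eight of ten or more of these steps. On this step itself 9.9 kcal/mol with the median added gives 11.4 kcal/mol, 0.5 kcal/mol from the 11.9 kcal/mol at ωB97M-V/def2-TZVP: within that allowance.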